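In `C[C:2](=[O:5])[CH:7]=[C:6]=[O:8].C[Si](C)(C)[C:1]#[CH:10]>>C[Si](C)(C)[c:1]1[c:6](=[O:8])[cH:7][c:2](C)[o:5][cH:10]1`, a methyl group sits on the carbonyl carbon C2 of the ketene, and a trimethylsilyl group sits on the alkyne carbon C1. As drawn, from left to right, this step is a [4+2] cycloaddition of an alpha-oxoketene with an alkyne to a 4H-pyran-4-one. The alpha-oxoketene `C[C:2](=[O:5])[CH:7]=[C:6]=[O:8]` holds the chain O5, C2, C7, C6: O5 is double-bonded to C2, C2 is singly bonded to C7, and C7 carries one hydrogen and is double-bonded to C6, which is in turn double-bonded to O8. The alkyne `C[Si](C)(C)[C:1]#[CH:10]` joins C1 and C10 by a triple bond, and C10 carries one hydrogen. The product is `C[Si](C)(C)[c:1]1[c:6](=[O:8])[cH:7][c:2](C)[o:5][cH:10]1`. Its ring has six members: five carbon atoms and one oxygen atom. Two bonds form and none breaks. O5-C10 forms at the oxygen end of the chain, and C6-C1 forms at the ketene end. C2-C7 rises to a double bond. O5-C2 drops to a single bond, and C7-C6 drops to a single bond. C10-C1, triple in the alkyne, is drawn double in the product. C10, bearing hydrogen, and C2, bearing the methyl group, flank O5 in the ring. C1, bearing the trimethylsilyl group, and C7, bearing hydrogen, flank the ketone carbon C6. Electronic energies in the gas phase are used throughout; reaction energies are differences between the separate, relaxed molecules of the two sides; both levels are run on one set of geometries, from B3LYP-D3(BJ)/def2-SVP. This step's reaction energy is -60.9 kcal/mol at B3LYP-D3(BJ)/def2-SVP and -51.4 kcal/mol at B3LYP-D3(BJ)/def2-TZVP; that is a shift of +9.5 kcal/mol. In this class, with 277 steps counted, shifts run from +7.0 kcal/mol to +8.8 kcal/mol in eight cases of ten, with a median of +7.7 kcal/mol; this step, one of those counted, lies over that span. As to a further step of the class, the reaction energy at B3LYP-D3(BJ)/def2-TZVP is estimated as the one at B3LYP-D3(BJ)/def2-SVP plus 7.7 kcal/mol, allowing 1.1 kcal/mol (how far the span above reaches from its median); what the margin covers is the shift's spread among the counted steps, not the error of either level. This step by the rule: -60.9 kcal/mol plus 7.7 kcal/mol comes to -53.2 kcal/mol, against -51.4 kcal/mol at B3LYP-D3(BJ)/def2-TZVP; 1.8 kcal/mol apart, outside the margin.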